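Start with the groups you can read off the drawing, `COC(=O)[C:1](C)=[N+:9]=[N-:5].COC[N:2]=[CH2:7]>>COC[N:2]1[N:5]=[N:9][C@:1](C)(C(=O)OC)[CH2:7]1`: C1 of the diazo compound carries a methyl group and an ester group, N2 of the imine carries a methoxymethyl group, and C7 is a bare methylene end. The step drawn here, read from left to right, is a 1,3-dipolar cycloaddition of a diazo compound to an imine. What are you looking at on each side? On the left, the diazo compound `COC(=O)[C:1](C)=[N+:9]=[N-:5]` has the chain C1, N9, N5, with a formal positive charge on N9 and a formal negative charge on N5. Beside it stands the imine `[CH2:7]=[N:2]COC`, with its double bond between N2 and C7. On the right you have one molecule, `COC[N:2]1[CH2:7][C@@:1](C)(C(=O)OC)[N:9]=[N:5]1`, a ring of five atoms. Which bonds are new? You find two: C1-C7 forms, joining the carbon of the diazo compound to the carbon of the imine, and N5-N2 forms, joining the terminal nitrogen of the diazo unit to the imine nitrogen. Which bonds are gone? None vanishes outright as drawn: C1-N9 drops to a single bond, and C7-N2 drops to a single bond. What has become of the charges? The product carries none. And C1? It now bears four different groups, namely the methyl group, the ester group, N9 and C7, and it is drawn with one defined configuration.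

Each reaction energy is taken between the separate, relaxed molecules of the two sides; the two levels differ in how the energy is computed, not in the structures: the geometries are those of B3LYP-D3(BJ)/def2-SVP; all energies are electronic energies in the gas phase. For this step the calculation gives a reaction energy of -23.5 kcal/mol at M06-2X/def2-TZVP and of -27.7 kcal/mol at ωB97M-V/def2-TZVP: a shift of -4.2 kcal/mol. In this class, with 68 steps counted, the same change of level shifts the reaction energy by -3.7 kcal/mol in the median, by -4.2 kcal/mol to -2.9 kcal/mol in eight of ten; this step is among those counted and lies at the lower end of that span. With a further step of this class in hand, the reaction energy at ωB97M-V/def2-TZVP is estimated as the one at M06-2X/def2-TZVP less 3.7 kcal/mol; 0.8 kcal/mol is the margin, as far as that span reaches from the median; it is the shift's spread that the margin measures: how near either level comes to the true value is another matter. Worked on this step, -23.5 kcal/mol less 3.7 kcal/mol makes -27.2 kcal/mol; the calculation at ωB97M-V/def2-TZVP has -27.7 kcal/mol, a gap of 0.5 kcal/mol, inside the margin.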